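Which bonds have to be made and broken in `COc1ccc([C@@H:5]([CH:7]=[CH2:9])[O:3][C:6]#[N:1])cc1>>COc1ccc(/[CH:5]=[CH:7]\[CH2:9][N:1]=[C:6]=[O:3])cc1`? One bond forms, N1-C9, and one bond breaks, O3-C5. As drawn, from left to right, this step is a [3,3]-sigmatropic rearrangement of an allylic cyanate or thiocyanate to an isocyanate or isothiocyanate.

What is the reactant? `[CH2:9]=[CH:7][C@@H:5]([O:3][C:6]#[N:1])c1ccc(OC)cc1` is an allylic cyanate. C5 is a saturated carbon that carries one hydrogen, the oxygen O3, a vinyl group made of C7 and C9, and a benzene ring with a methoxy group para to C5. O3 joins C5 to the cyanate carbon C6, and C6 is triply bonded to N1. C5 is the stereocentre of the reactant.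

What is the product? `COc1ccc(/[CH:5]=[CH:7]\[CH2:9][N:1]=[C:6]=[O:3])cc1` is an isocyanate. Its nitrogen N1 sits on the methylene carbon C9, and C6 stands between N1 and O3 with a double bond to each. The benzene ring with its methoxy group stays on C5, which now carries a double bond to C7 and is no longer a stereocentre. That double bond is drawn cis: the ring on C5 and the methylene carbon C9 on C7 stand on the same side of it.

What becomes of the remaining bonds? C6-O3 rises to a double bond. C5-C7 rises to a double bond. N1-C6 goes from a triple bond to a double bond. C7-C9 drops to a single bond. The chain of C5, C7 and C9 keeps its three carbons, and its double bond passes from C7 and C9 to C5 and C7. The unit of O3, C6 and N1 also stays in one piece, and its point of attachment passes from O3 to N1.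

Which atoms take part? At the saddle point the reacting atoms N1, C6, O3, C5, C7 and C9 form a ring of six atoms.

What do these atoms bear as drawn? C5 bears the benzene ring and one hydrogen. C7 bears one hydrogen, and C9 bears two. C6, O3 and N1 bear no group beyond the reacting atoms themselves. The methoxy group stands on the benzene ring, at the position para to C5.

How far along its path does the saddle point of this step lie, and where does that stand among its like?

A bond's progress is the share made of its change in Wiberg bond order from end to end of the path; the energies, electronic, in the gas phase, at B3LYP-D3(BJ)/def2-SVP, count from the minimum at the reactant end of the path. This step's barrier is 8.9 kcal/mol and its reaction energy -33.5 kcal/mol. The saddle point has N1-C9 at 2.65 Å (bond order 0.11) and O3-C5 at 2.07 Å (bond order 0.31). At the saddle point the two forming and breaking bonds have come 37% of their way on the mean; its class, 162 steps computed alike, has a median of 38%, with eight of ten from 34% to 41%: this step lies inside that span. Up to a reaction energy of -29.8 kcal/mol, their median, these steps make up the more downhill half, with saddle points at a median of 36%; the other half at 40%: in this class the bonds have come less far at the saddle points of the more downhill steps; this step is of the more downhill half. Three classes, computed alike and ordered by their median reaction energies, each with that median and, behind it, the median of how far the bonds have come at its saddle points: 1,461 steps of the kind a 1,3-dipolar cycloaddition of a nitrile oxide to an alkene: -34.6 kcal/mol, 26%; this step's own class, 162 steps: -29.8 kcal/mol, 38%; 46 steps of the kind a 1,3-shift of a silyl group from nitrogen to oxygen: +9.2 kcal/mol, 51%. On a next step of this step's class allow for 4 points to either side of the class's median: eight of ten or more of its steps lie within that; less far the more downhill that next step is. For steps of this kind the more reliable ωB97M-V/def2-TZVP puts the reaction energy about 6 kcal/mol higher than B3LYP-D3(BJ)/def2-SVP does, which would make it about -28 kcal/mol for this step. ωB97M-V/def2-TZVP also gives this step a barrier of 15.1 kcal/mol. At ωB97M-V/def2-TZVP the median reaction energy for this step's class would be about -24 kcal/mol in place of -29.8 kcal/mol. At ωB97M-V/def2-TZVP the median reaction energy for the 1,3-dipolar cycloaddition of a nitrile oxide to an alkene would be about -45 kcal/mol in place of -34.6 kcal/mol.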